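The hydroxymethyl member: `CC(C)(C)[N+:6](=[CH2:5])[O-:2].OC[C:8]#[CH:4]>>CC(C)(C)[N:6]1[CH2:5][CH:4]=[C:8](CO)[O:2]1`

The methyl member: `CC(C)(C)[N+:6](=[CH2:5])[O-:2].C[C:8]#[CH:4]>>CC(C)(C)[N:6]1[CH2:5][CH:4]=[C:8](C)[O:2]1`

Taken from left to right as drawn, each of the two reactions is a 1,3-dipolar cycloaddition of a nitrone to an alkyne.

Both reactions start from the same nitrone, whose N6 carries a tert-butyl group, a double bond to the methylene carbon C5 and a single bond to O2, with a formal positive charge on N6 and a formal negative charge on O2. Its partner on the left-hand side of each reaction is a terminal alkyne, with C4 as the end carbon and a triple bond between C4 and C8. The right-hand side of each reaction is one neutral molecule with a five-membered ring, closed in the order N6, C5, C4, C8, O2. Two new bonds stand there in both members: C5-C4 forms and O2-C8 forms. C5-N6 drops to a single bond, the triple bond C4-C8 has become a double bond, and the formal charges on N6 and O2 are gone. The group that is changed stands on C8, an atom whose bonds change, on both sides of each reaction: the hydroxymethyl member has a hydroxymethyl group there, the methyl member a methyl group. The hydroxyl group, which takes the place of one hydrogen of the methyl group, lies further off, one carbon away from C8 and outside the ring on the right-hand side.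

Reactants and products keep the structures optimised at B3LYP-D3(BJ)/def2-SVP, at whichever level their energy is computed; neither the kind of energy nor the medium changes: each number is an electronic reaction energy in the gas phase; one definition serves both members: right-hand side less left-hand side, taken between the separate, relaxed molecules of the two sides; lower means further towards the negative; at 1.0 kcal/mol or less apart, two reaction energies are too close to call.

The hydroxymethyl member has a reaction energy of -52.9 kcal/mol at B3LYP-D3(BJ)/def2-SVP, the methyl member one of -49.6 kcal/mol: a difference of 3.3 kcal/mol, and the hydroxymethyl member lies lower.

At ωB97M-V/def2-TZVP the reaction energy of the hydroxymethyl member is -52.7 kcal/mol and that of the methyl member -50.6 kcal/mol: the hydroxymethyl member is lower in reaction energy by 2.1 kcal/mol.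

Subtracting the hydroxymethyl member's reaction energy from the methyl member's gives the energy of a formal exchange: the methyl member's reaction forwards, the hydroxymethyl member's backwards.

Putting ωB97M-V/def2-TZVP in place of B3LYP-D3(BJ)/def2-SVP shifts the hydroxymethyl member's reaction energy by +0.2 kcal/mol and the methyl member's by -1.0 kcal/mol: the difference goes from +3.3 kcal/mol to +2.1 kcal/mol, a change of 1.2 kcal/mol.

For this class the count runs over 474 pairs, which draw on 451 reactions: the median sizes are 1.0 kcal/mol for the shift of a reaction energy and 0.7 kcal/mol for the change of a difference; in eight pairs out of ten the change stays at 1.9 kcal/mol or less; 310 pairs can be ranked at B3LYP-D3(BJ)/def2-SVP, and at ωB97M-V/def2-TZVP the ranking is unchanged in 280, reversed in 1 and lost, as too close, in 29; this pair is one of the pairs counted for the class.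

Given a further pair from this class, the difference at B3LYP-D3(BJ)/def2-SVP serves as the estimate at ωB97M-V/def2-TZVP, to within 1.9 kcal/mol eight times out of ten; in 280 of the 310 ranked pairs the lower member stays the same; single reaction energies are shifted more, but less than twice as much: 1.0 kcal/mol against 0.7 kcal/mol in the median; the counts compare one setting with the other and give no verdict on either level.

Held against that rule, this pair's difference changes by 1.2 kcal/mol, within the rule's 1.9 kcal/mol; the ranking is the same both times: the hydroxymethyl member lies lower at B3LYP-D3(BJ)/def2-SVP and at ωB97M-V/def2-TZVP.

How often such an estimate holds was counted on some computed cases of the class; for further cases it may hold less often.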